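`FC(F)[C@@H:4]([CH2:2][CH:3]=[CH2:6])[CH:8]=[CH2:1]`

Look at the four reactants with me and start at one carbon, C4. In every member C4 carries one hydrogen, a vinyl group made of C8 and C1, and an allyl group made of C2, C3 and C6. The fourth place on C4 holds the group that varies. You have the difluoromethyl member `[CH2:6]=[CH:3][CH2:2][C@@H:4]([CH:8]=[CH2:1])C(F)F`, the phenoxy member `[CH2:6]=[CH:3][CH2:2][C@H:4]([CH:8]=[CH2:1])Oc1ccccc1`, the dimethoxymethyl member `[CH2:6]=[CH:3][CH2:2][C@@H:4]([CH:8]=[CH2:1])C(OC)OC` and the methylcarbamoyl member `[CH2:6]=[CH:3][CH2:2][C@H:4]([CH:8]=[CH2:1])C(=O)NC`. Notice where that group sits: directly on an atom that takes part in the reaction, and on neither of the two methylene ends, C6 and C1.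

What happens to these atoms? Written out for the difluoromethyl member, the reaction is `FC(F)[C@@H:4]([CH2:2][CH:3]=[CH2:6])[CH:8]=[CH2:1]>>FC(F)/[CH:4]=[CH:8]/[CH2:1][CH2:6][CH:3]=[CH2:2]`. All four members change the same bonds. C6-C1 forms and C2-C4 breaks. C3-C2 rises to a double bond, and C4-C8 rises to a double bond. C6-C3 drops to a single bond, and C8-C1 drops to a single bond. Count around with your finger: C4, C2, C3, C6, C1, C8 and back to C4. The reacting atoms form a ring of six atoms at the transition state. In the product the varied group still stands on C4, and C4 is now doubly bonded to C8.

What differs, then? Ask which atom ties the group to C4. The phenoxy member stands alone here, with an oxygen bound to C4 and a benzene ring on that oxygen. The other three tie on through a carbon. In the methylcarbamoyl member that carbon is a carbonyl carbon, doubly bonded to oxygen and bonded to a nitrogen that bears a methyl group. In the difluoromethyl and dimethoxymethyl members it is a saturated carbon with one hydrogen, carrying two fluorines in the first case and two methoxy groups in the second.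

What would you forecast from the drawings alone? The forecaster reasoned that the oxygen lone pair of the phenoxy group would feed into the weakening C2-C4 bond and would help the growing double bond at C4. It expected the lowest barrier of the set there. The forecaster reasoned that the methylcarbamoyl group should also bring the barrier down by conjugation at C4, but that it should do so less than a directly attached oxygen. The forecaster judged that the two saturated groups would act mainly through induction. The forecaster thought that the dimethoxymethyl group would be a mild acceptor. The forecaster argued that the difluoromethyl group would pull density out of the breaking C2-C4 bond and would offer no pi help. The barriers should then rise in the sequence phenoxy, methylcarbamoyl, dimethoxymethyl, difluoromethyl.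

Every energy from here on comes with one convention: the level is ωB97M-V/def2-TZVP//B3LYP-D3(BJ)/def2-SVP in the gas phase and the energies are given in electronic energy, unless something else is named; a barrier is counted from the reactant at its lowest located minimum. The blind forecast that the barriers would rise in the order the phenoxy member, the methylcarbamoyl member, the dimethoxymethyl member and the difluoromethyl member does not hold: in rising order of the barrier in electronic energy above the reactant at its lowest located minimum at ωB97M-V/def2-TZVP//B3LYP-D3(BJ)/def2-SVP in the gas phase: the methylcarbamoyl member, 36.5 kcal/mol; the difluoromethyl member, 37.8 kcal/mol, and the dimethoxymethyl member, 37.9 kcal/mol, about the same; the phenoxy member, 39.0 kcal/mol. The whole series spans a range of 2.5 kcal/mol between the lowest and the highest value of the barrier in electronic energy above the reactant at its lowest located minimum at ωB97M-V/def2-TZVP//B3LYP-D3(BJ)/def2-SVP in the gas phase in the series. Beside it stands a range of 1.6 kcal/mol between the lowest and the highest value of the barrier in electronic energy above the reactant at its lowest located minimum at B3LYP-D3(BJ)/def2-SVP in the gas phase in the series.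

What else changes from member to member? Start with the energy of the whole reaction. In rising order of the reaction energy in electronic energy between the separate, relaxed molecules of the two sides at ωB97M-V/def2-TZVP//B3LYP-D3(BJ)/def2-SVP in the gas phase: the phenoxy member, -1.2 kcal/mol, and the methylcarbamoyl member, -1.0 kcal/mol, about the same; the difluoromethyl member, 0.1 kcal/mol, and the dimethoxymethyl member, 1.0 kcal/mol, about the same. Does the reaction energy go along with the barrier here? Among the four members, in two of the four pairs that differ in both, the lower barrier in electronic energy above the reactant at its lowest located minimum at ωB97M-V/def2-TZVP//B3LYP-D3(BJ)/def2-SVP in the gas phase goes with the lower reaction energy between the separate, relaxed molecules of the two sides, in the other two with the higher: the two do not go one way together; in one further pair the barrier differs though the reaction energy does not.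

Next come the two reacting bonds of the ring. For these and for the charges, bond orders are Wiberg bond orders in the IAO basis and charges are IAO charges, at B3LYP-D3(BJ)/def2-SVP. The transition state is central in all four members. How long is the forming bond in each member? In rising order of the length of C6-C1 at the transition state: the difluoromethyl member, 2.10 Å, and the dimethoxymethyl member, 2.10 Å, about the same; the phenoxy member, 2.15 Å, and the methylcarbamoyl member, 2.17 Å, about the same. The bond that breaks comes with C2-C4 measuring 2.09 Å at the transition state of the difluoromethyl member and C2-C4 measuring 2.09 Å at the transition state of the dimethoxymethyl member. Beside these stand C2-C4 measuring 2.10 Å at the transition state of the phenoxy member and C2-C4 measuring 2.11 Å at the transition state of the methylcarbamoyl member. Does the C6-C1 distance go along with the barrier here? Among the four members, in two of the four pairs that differ in both, the lower barrier in electronic energy above the reactant at its lowest located minimum at ωB97M-V/def2-TZVP//B3LYP-D3(BJ)/def2-SVP in the gas phase goes with the shorter C6-C1 distance at the transition state, in the other two with the longer: the two do not go one way together; in one further pair the barrier differs though that distance does not.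

Now turn to the charges. Begin with C2, the carbon losing its bond to C4. In rising order of the charge on C2 at the transition state: the phenoxy member, -0.28 e; the difluoromethyl member, -0.25 e, and the dimethoxymethyl member, -0.25 e, and the methylcarbamoyl member, -0.25 e, about the same. Cross the breaking bond now and go to C4, the carbon that bears the varied group. In rising order of the charge on C4 at the transition state: the methylcarbamoyl member, -0.17 e, and the difluoromethyl member, -0.16 e, about the same; the dimethoxymethyl member, -0.13 e; the phenoxy member, 0.08 e. Does the charge on C4 go along with the barrier here? Among the four members, in every pair that differs in both, the lower barrier in electronic energy above the reactant at its lowest located minimum at ωB97M-V/def2-TZVP//B3LYP-D3(BJ)/def2-SVP in the gas phase goes with the more negative charge on C4 at the transition state; in one further pair the barrier differs though that charge does not.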